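`[CH3:8][OH:9].C[C@H](OC(C)(C)C)[CH:7]=[O:1]`

Notes to self on this one; start with the drawing. On one side sits a one-carbon alcohol: C8 carries O9 and three hydrogens, one of them H8, and O9 carries H9. On the other side sits an aldehyde: C7 is double-bonded to O1 and carries one hydrogen, and its neighbour is a stereocentre bearing a methyl group and a tert-butoxy group. Written out, the step is `[CH3:8][OH:9].C[C@H](OC(C)(C)C)[CH:7]=[O:1]>>[CH2:8]=[O:9].C[C@H](OC(C)(C)C)[CH2:7][OH:1]`.

The step drawn here, read from left to right, is an uncatalysed transfer of two hydrogens from an alcohol to a carbonyl group.

From the drawing, H8-C7 forms and H9-O1 forms, while H8-C8 breaks and O9-H9 breaks. C7-O1 drops to a single bond and C8-O9 rises to a double bond.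

The forecaster reasoned that no metal, acid or base was present to polarize either carbonyl. It reasoned that both hydrogens would have to move through a neutral cyclic arrangement. The forecaster judged such uncatalysed transfers to be very costly. The forecaster argued that formaldehyde was the least stabilized carbonyl because it had no alkyl group donating into its carbon-oxygen double bond. It thought the substituted aldehyde would be stabilized somewhat by its substituents. It concluded that making formaldehyde would cost more than reducing the aldehyde would recover. It expected the step to be uphill overall. It thought that balance would push the barrier up further.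

Now the height of the climb. One convention first: unless something else is named, barriers are counted from the separated molecules and given in electronic energy, in the gas phase, at ωB97M-V/def2-TZVP//B3LYP-D3(BJ)/def2-SVP. For this saddle point the calculation finds a barrier of 29.6 kcal/mol at ωB97M-V/def2-TZVP//B3LYP-D3(BJ)/def2-SVP in the gas phase, in electronic energy, above the separated molecules. The blind forecast of 47.0 kcal/mol for the barrier in electronic energy above the separated molecules at ωB97M-V/def2-TZVP//B3LYP-D3(BJ)/def2-SVP in the gas phase lies 17.4 kcal/mol over the calculated value.

That count starts from the separated molecules, which is one zero. The other zero is the complex of the two partners. From that zero the same saddle point has a barrier of 38.2 kcal/mol at ωB97M-V/def2-TZVP//B3LYP-D3(BJ)/def2-SVP in the gas phase, in electronic energy, above the complex of the two partners. The gap between the two zeros can also be given at the level of the geometries. Counted from the complex of the two partners the barrier in electronic energy at B3LYP-D3(BJ)/def2-SVP in the gas phase is 13.2 kcal/mol higher than counted from the separated molecules. The depth of the complex is no sharp number here: in a double-zeta basis close partners borrow each other's basis functions, and that lowers both the complex and the transition state by a few kcal/mol against the separated molecules.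

Next, the same geometries again. With the saddle point and the minima on both sides kept as optimised at B3LYP-D3(BJ)/def2-SVP, the barrier in electronic energy above the separated molecules in the gas phase comes to 20.4 kcal/mol at B3LYP-D3(BJ)/def2-SVP, 27.1 kcal/mol at M06-2X/6-31G(d), 28.7 kcal/mol at ωB97X-D/6-311+G(d,p), 28.4 kcal/mol at ωB97X-D/def2-TZVP and 29.6 kcal/mol at ωB97M-V/def2-TZVP. Three of these can also be read as shifts. Set against B3LYP-D3(BJ)/def2-SVP, M06-2X/6-31G(d)//B3LYP-D3(BJ)/def2-SVP raises the barrier, counted from the separated molecules, by 6.7 kcal/mol; both barriers are in electronic energy in the gas phase. Next, set against B3LYP-D3(BJ)/def2-SVP, ωB97X-D/6-311+G(d,p)//B3LYP-D3(BJ)/def2-SVP raises the barrier, counted from the separated molecules, by 8.3 kcal/mol; both barriers are in electronic energy in the gas phase. Then, set against B3LYP-D3(BJ)/def2-SVP, ωB97X-D/def2-TZVP//B3LYP-D3(BJ)/def2-SVP raises the barrier, counted from the separated molecules, by 8.0 kcal/mol; both barriers are in electronic energy in the gas phase.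

Last, where the step leads. The calculation has a 7.6 kcal/mol reaction energy at B3LYP-D3(BJ)/def2-SVP in the gas phase, in electronic energy, between the minima at the two ends of the path. The same two minima give a 6.9 kcal/mol reaction energy at ωB97M-V/def2-TZVP//B3LYP-D3(BJ)/def2-SVP in the gas phase, in electronic energy, between the minima at the two ends of the path. The separated sides come to a 2.7 kcal/mol reaction energy at ωB97M-V/def2-TZVP//B3LYP-D3(BJ)/def2-SVP in the gas phase, in electronic energy, between the separate, relaxed molecules of the two sides. The blind forecast of 7.0 kcal/mol for the reaction energy in electronic energy between the separate, relaxed molecules of the two sides at ωB97M-V/def2-TZVP//B3LYP-D3(BJ)/def2-SVP in the gas phase lies 4.3 kcal/mol over the calculated value.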